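At the reactant end of the path stands `Clc1ccc([C@@H:7]([O:9][CH:4]=[CH2:8])[CH:6]=[CH2:5])cc1`, with every bond as drawn. C7 carries the chlorophenyl ring, the oxygen O9 and the vinyl group made of C6 and C5. O9 in turn carries a second vinyl group, made of C4 and C8. Read along the chain, the atoms C8, C4, O9, C7, C6 and C5 make an unbroken sequence of six, with a double bond at each end and the carbon-oxygen single bond O9-C7 in the middle. The product is `Clc1ccc(/[CH:7]=[CH:6]/[CH2:5][CH2:8][CH:4]=[O:9])cc1`. A comparison of the two drawings gives the full list of changes. C8-C5 forms between the two terminal methylene carbons. O9-C7 breaks. C4-O9 rises to a double bond and becomes the carbonyl group of an aldehyde. C7-C6 rises to a double bond next to the aryl ring. C8-C4 drops to a single bond, and C6-C5 drops to a single bond. One bond forms and one breaks, and the four others shift their order around the same set of atoms. At the transition state the reacting atoms form a ring of six atoms, and the calculation finds it in a boat shape.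

The drawings leave three things open. Do the two sigma bonds change together or one after the other? Where on the path does the transition state lie? How high is the barrier?

Two conventions are needed to follow the path. For the bonds, by bond order is meant the Wiberg bond order in the IAO basis, by charge the IAO charge. For the energies, what follows is electronic energy at B3LYP-D3(BJ)/def2-SVP in the gas phase wherever nothing else is named, with each barrier counted from the minimum at the reactant end of the path.

The place to look on the way up is the pair of distances across the ring, the one between O9 and C7 and the one between C8 and C5. In the calculation, 26% into the stretch of the path in which the bonds change, the electronic energy at B3LYP-D3(BJ)/def2-SVP in the gas phase stands at 24.7 kcal/mol above the minimum at the reactant end of the path; C8-C5 is 2.77 Å long (bond order 0.09), O9-C7 is 1.83 Å long (0.56). The sequence of the two sigma bonds can now be asked for directly, and the computed path settles it: along the path O9-C7 changes before C8-C5.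

The next question is the position of the top of the profile. In the computed profile the transition state comes at 40% of the stretch of the path in which the bonds change. Its height on the path's own surface comes out as a 26.5 kcal/mol barrier in electronic energy above the minimum at the reactant end of the path at B3LYP-D3(BJ)/def2-SVP in the gas phase. A single-point energy on the same geometries yields a 34.3 kcal/mol barrier in electronic energy above the minimum at the reactant end of the path at ωB97M-V/def2-TZVP//B3LYP-D3(BJ)/def2-SVP in the gas phase.

Beyond the top, the same two distances remain the thing to watch, now with the question of what is left of the old carbon-oxygen link and what has been made of the new carbon-carbon link. On the product side, 74% into the stretch of the path in which the bonds change, the electronic energy at B3LYP-D3(BJ)/def2-SVP in the gas phase stands at 15.7 kcal/mol above the minimum at the reactant end of the path; C8-C5 is 2.11 Å long (bond order 0.65), O9-C7 is 2.34 Å long (0.08).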